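We have these bonds to deal with in `C[S@@:2](=[N:4]C(=O)c1ccoc1)[C:8](C)(C)[CH3:3]>>C[S:2][NH:4]C(=O)c1ccoc1.C[C:8](C)=[CH2:3]`: H3-N4 has to form, while H3-C3 and C8-S2 have to break. Let us read the drawing slowly. S2 carries a methyl group, N4 and C8; N4 carries the acyl group with its five-membered furan ring; C8 carries two further methyl groups and C3. H3 starts on C3 and ends on N4, C3-C8 rises to a double bond, and S2-N4 drops to a single bond. The step drawn here, read from left to right, is a syn elimination of a sulfilimine over five centres, the nitrogen taking the beta hydrogen, giving an alkene and a sulfenamide.

So how high is the saddle point between these two ends? And when we say "the barrier", which energy do we mean, and counted from where? We need a convention on the board: the setting, unless another is named: electronic energy, ωB97M-V/def2-TZVP//B3LYP-D3(BJ)/def2-SVP, the gas phase, with a barrier measured from the reactant at its lowest located minimum. In that setting, the saddle point stands at a barrier of 33.0 kcal/mol above the reactant at its lowest located minimum, in electronic energy at ωB97M-V/def2-TZVP//B3LYP-D3(BJ)/def2-SVP in the gas phase.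

Now we go through the kinds of energy, one at a time. With the zero-point energy included, we have a barrier of 29.4 kcal/mol above the reactant at its lowest located minimum, in electronic energy with zero-point energy at ωB97M-V/def2-TZVP//B3LYP-D3(BJ)/def2-SVP in the gas phase. Next comes enthalpy, with a barrier of 29.3 kcal/mol above the reactant at its lowest located minimum, in enthalpy at ωB97M-V/def2-TZVP//B3LYP-D3(BJ)/def2-SVP in the gas phase.

The next quantity is the one that enters the rate constant of transition state theory, the gap between the transition state and the reactant that fixes how fast the step runs at a given temperature. The calculation places a barrier of 29.1 kcal/mol above the reactant at its lowest located minimum, in free energy (harmonic, 1 atm) at ωB97M-V/def2-TZVP//B3LYP-D3(BJ)/def2-SVP in the gas phase. Back at the level of the geometries, the barrier, counted from the reactant at its lowest located minimum, falls by 3.9 kcal/mol when free energy (harmonic, 1 atm) takes the place of electronic energy at B3LYP-D3(BJ)/def2-SVP in the gas phase. What happens when we treat the low modes differently? Here we find a barrier of 29.3 kcal/mol above the reactant at its lowest located minimum, in free energy (low modes after Grimme, 1 atm) at ωB97M-V/def2-TZVP//B3LYP-D3(BJ)/def2-SVP in the gas phase. And the standard state? Moving to it, we write a barrier of 29.1 kcal/mol above the reactant at its lowest located minimum, in free energy (harmonic, 1 M) at ωB97M-V/def2-TZVP//B3LYP-D3(BJ)/def2-SVP in the gas phase, and with both changes, a barrier of 29.3 kcal/mol above the reactant at its lowest located minimum, in free energy (low modes after Grimme, 1 M) at ωB97M-V/def2-TZVP//B3LYP-D3(BJ)/def2-SVP in the gas phase.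

Where does the count begin? Our reactant is a single molecule, so there is one partner to think about. The path itself starts at a minimum, and that minimum is a starting point of its own. Counted from it, we have a barrier of 33.0 kcal/mol above the minimum at the reactant end of the path, in electronic energy at ωB97M-V/def2-TZVP//B3LYP-D3(BJ)/def2-SVP in the gas phase.

Where does the step lead? The step has a reaction energy of -3.7 kcal/mol between the minima at the two ends of the path, in electronic energy at ωB97M-V/def2-TZVP//B3LYP-D3(BJ)/def2-SVP in the gas phase. It also has a reaction energy of -10.3 kcal/mol between the minima at the two ends of the path, in electronic energy at B3LYP-D3(BJ)/def2-SVP in the gas phase.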